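Look at the groups around the reacting atoms in `CC(=O)[C:5]([C:9](C)=[O:7])=[C:10]=[O:8].CO[C:3]#[CH:2]>>CO[c:3]1[c:10](=[O:8])[c:5](C(C)=O)[c:9](C)[o:7][cH:2]1`. As drawn, from left to right, this step is a [4+2] cycloaddition of an alpha-oxoketene with an alkyne to a 4H-pyran-4-one. The ketene carbon C10 carries O8 and is doubly bonded to C5. C5 holds two acetyl groups, and one of them takes part in the ring: its carbonyl carbon C9 bears a methyl group, and its oxygen is O7. The alkyne has a methoxy group on C3 and a hydrogen on C2. Two bonds form: O7-C2 and C10-C3. These close a six-membered ring of C3, C10, C5, C9, O7 and C2. C2-C3, a triple bond in the alkyne, drops to a double bond. C5-C10 drops to a single bond, O7-C9 drops to a single bond, and C9-C5 rises to a double bond. In the product, O7 is a ring oxygen between C9 and C2, and C10 is a ring carbonyl carbon between C5 and C3. The methoxy group stands on one side of this carbonyl and the remaining acetyl group on the other. Barriers are told in electronic energy, at B3LYP-D3(BJ)/def2-SVP; the geometries are those optimised in the gas phase, and a solvent model enters by single-point energies on them; every barrier is taken from the separated molecules. This step's barrier stands at 16.7 kcal/mol in the gas phase and at 18.4 kcal/mol in a conductor-like polarizable continuum model of toluene, a shift of +1.7 kcal/mol with the change of medium. Among the steps counted for the class, 277 in all, the shifts centre on a median of +1.4 kcal/mol, with eight of ten inside +0.8 kcal/mol to +1.8 kcal/mol; this step belongs to those counted and lies within that span. When a further step of the class is taken up, its barrier in the gas phase plus 1.4 kcal/mol stands for the one in the conductor-like model of toluene, in most cases within 0.6 kcal/mol, the span's greatest distance from the median; the margin is on the shift alone, not on how true the continuum model is. Taking this step as the case, 16.7 kcal/mol plus 1.4 kcal/mol is 18.1 kcal/mol; the calculation in the conductor-like model of toluene gives 18.4 kcal/mol; the gap, 0.3 kcal/mol, lies inside the margin; without the 1.4 kcal/mol of the rule the gap is 1.7 kcal/mol.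

How often such an estimate holds was counted on some computed cases of the class; for further cases it may hold less often.

This step's gas-phase barrier is better taken from ωB97M-V/def2-TZVP, which on the same geometries gives 24.5 kcal/mol.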